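`[CH:3]#[N+:1][CH2-:4].Fc1c(F)c(F)c([C:8]#[CH:6])c(F)c1F>>Fc1c(F)c(F)c([C:8]2=[CH:6][CH2:4][N:1]=[CH:3]2)c(F)c1F`

`c1ccc([C:3]#[N+:1][CH2-:4])cc1.Fc1c(F)c(F)c([C:8]#[CH:6])c(F)c1F>>Fc1c(F)c(F)c([C:8]2=[CH:6][CH2:4][N:1]=[C:3]2c2ccccc2)c(F)c1F`

The two reactions shown share their class: either one, taken from left to right as drawn, is a 1,3-dipolar cycloaddition of a nitrile ylide to an alkyne.

Both the hydrogen member and the phenyl member start from one alkyne: a terminal triple bond between C8 and C6, with a pentafluorophenyl ring on C8 and a hydrogen on C6. Its partner on the left-hand side is a nitrile ylide, an open chain of C3, N1 and C4, with a triple bond between C3 and N1, a positive formal charge on N1, and a negative formal charge on C4, which carries two hydrogens. The right-hand side of each member is a single uncharged molecule with a five-membered ring. Its ring atoms run C8, C6, C4, N1, C3 and back to C8. Two bonds are new on the right-hand side: C3-C8 forms and C4-C6 forms. C8-C6 drops to a double bond. The carbon-nitrogen triple bond of the ylide stands as a double bond in the ring. No pair of atoms bonded on the left-hand side is unbonded on the right-hand side.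

The one changed group stands on C3: the hydrogen member has a hydrogen there, the phenyl member a phenyl group attached through a ring carbon. On the left-hand side this group sits on the ylide carbon bonded to N1, an atom whose bonds change. On the right-hand side it sits on that atom as a ring member, with N1 and C8 as its neighbours in the ring, and the pentafluorophenyl ring stands on the adjacent atom C8.

Structures are not part of the comparison: reactants and products are those optimised at B3LYP-D3(BJ)/def2-SVP for both levels; one definition serves both members: right-hand side less left-hand side, taken between the separate, relaxed molecules of the two sides; the reaction energies compared are electronic ones, for the gas phase; which member has the lower, that is the more negative, reaction energy is said only for differences above 1.0 kcal/mol.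

The hydrogen member's reaction energy at B3LYP/def2-SVP amounts to -87.9 kcal/mol, the phenyl member's to -83.3 kcal/mol, so that the hydrogen member lies 4.6 kcal/mol lower.

At B3LYP-D3(BJ)/def2-SVP the hydrogen member shows a reaction energy of -93.8 kcal/mol, the phenyl member one of -93.1 kcal/mol: a difference of 0.7 kcal/mol, too close to call.

The phenyl member's reaction energy less the hydrogen member's equals the energy of an exchange on paper, in which the phenyl member's reaction runs forwards and the hydrogen member's backwards.

The shifts from B3LYP/def2-SVP to B3LYP-D3(BJ)/def2-SVP are -5.9 kcal/mol (the hydrogen member) and -9.8 kcal/mol (the phenyl member); with its sign, the difference is +4.6 kcal/mol before and +0.7 kcal/mol after the change, 3.9 kcal/mol apart.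

The count for this class covers 175 pairs built from 187 reactions: a pair's difference changes by a median of 0.9 kcal/mol, against 7.1 kcal/mol for a reaction energy alone, both as sizes; in eight pairs out of ten the change is 1.7 kcal/mol or less; for the 109 pairs that can be ranked at B3LYP/def2-SVP, the ranking at B3LYP-D3(BJ)/def2-SVP is the same in 75, reversed in none and too close to call in 34; this pair was itself counted.

If the pair is a new one of this class, the difference at B3LYP/def2-SVP is kept as the estimate at B3LYP-D3(BJ)/def2-SVP, with 1.7 kcal/mol either way covering eight cases out of ten; of the 109 ranked pairs the ranking survives in 75; single reaction energies are shifted at least twice as much, 7.1 kcal/mol against 0.9 kcal/mol in the median; agreement between the two settings is counted; the accuracy of either level is a separate matter.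

This pair: a change of 3.9 kcal/mol in the difference, outside the 1.7 kcal/mol that covers eight pairs in ten; at B3LYP/def2-SVP the lower reaction energy belongs to the hydrogen member; at B3LYP-D3(BJ)/def2-SVP the call is too close.

How often such an estimate holds was counted on some computed cases of the class; for further cases it may hold less often.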